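What happens when this imine meets allylamine, and how high is the barrier?

The groups at the reacting atoms can be taken straight from the reaction as drawn: `C/[N:2]=[CH:5]\C.C=[CH:4][CH2:6][NH2:8]>>[NH:8]=[CH2:6].C=[CH:4][CH:5](C)[NH:2]C`. The steps of one class all share one pattern of changing bonds between the same elements; in this step a carbon-carbon bond forms, a hydrogen-nitrogen bond forms, a carbon-carbon bond breaks, a hydrogen-nitrogen bond breaks, a carbon-nitrogen single bond becomes a double bond and a carbon-nitrogen double bond becomes a single bond; the members are steps that start from two molecules, taken from a public data set and computed anew. For the class it counts which bonds change and which of them share an atom, nothing else in the molecules; no member has more than 10 non-hydrogen atoms.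

In the imine, N2 carries a methyl group and is double-bonded to C5, and C5 carries one hydrogen and a second methyl group. In allylamine, the amino nitrogen N8 carries H8 and one further hydrogen and sits on the methylene carbon C6. C6 is joined to C4, the inner carbon of a vinyl group.

Two bonds form and two break. N8-H8 breaks and H8-N2 forms, handing H8 from the amine nitrogen to the imine nitrogen. C6-C4 breaks and C4-C5 forms, handing the vinyl group from C6 to C5. C6-N8 rises to a double bond, and C5-N2 drops to a single bond. At the saddle point the reacting atoms C4, C5, N2, H8, N8 and C6 form a ring of six atoms.

The products are methanimine, in which N8 keeps one hydrogen, and a new secondary amine. In that amine, C5 bears the vinyl group, its methyl group and one hydrogen, and N2 bears the former H8 and its methyl group.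

The two barriers told here count from the separated molecules; in this class two molecules meet at the saddle point; all at B3LYP-D3(BJ)/def2-SVP in the gas phase, the geometries and harmonic frequencies too. The zero-point energy is the vibrational energy left at absolute zero; the saddle point's share less the starting point's is added to the electronic barrier. A correction of -1.6 kcal/mol leads from this step's barrier of 56.0 kcal/mol in electronic energy to 54.4 kcal/mol with zero-point energy. Among 91 steps of this class the correction runs from -3.0 kcal/mol to -0.1 kcal/mol in four cases of five, with -1.6 kcal/mol as its median; the step told here lies inside that range. To estimate a further step of this class, take 1.6 kcal/mol off its electronic barrier and expect to be within 1.5 kcal/mol, as for at least four in five counted steps. Here: 54.4 kcal/mol with the median correction, 54.4 kcal/mol by the calculation: 0.0 kcal/mol apart, inside the margin. On the same geometries the more reliable ωB97M-V/def2-TZVP gives this step an electronic barrier of 69.1 kcal/mol.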